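`C[C:3]([CH:6]=[CH2:9])=[CH2:1].O=[N+]([O-])/[CH:7]=[CH:4]/C(F)(F)F`

Let us change one thing today: the group on C3 of the diene. You will see five groups there, namely methyl, bromo, chloro, fluoro and methoxy. Here is the methyl member as drawn: `C[C:3]([CH:6]=[CH2:9])=[CH2:1].O=[N+]([O-])/[CH:7]=[CH:4]/C(F)(F)F>>C[C:3]1=[CH:6][CH2:9][C@@H:4](C(F)(F)F)[C@H:7]([N+](=O)[O-])[CH2:1]1`. Swap the group and you have the others, for instance `C=CC(=C)OC` as the diene of the methoxy member.

What do all five share? Read the labels. C1 and C9 are the two methylene ends of the diene, and C4 and C7 are the two carbons of the partner's double bond, with the trifluoromethyl group on C4 and the nitro group on C7. C9-C4 forms and C1-C7 forms, and a six-membered ring closes. C6-C3 rises to a double bond, while C3-C1, C9-C6 and C4-C7 each drops to a single bond. At the transition state of every member, the reacting atoms form a ring of six atoms.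

Where does the change sit? C3 is an inner carbon of the diene, bonded to C1 and to C6. It stands one bond from C1 and two bonds from C9. In the product the group stays on the ring double bond, C6-C3. Now sort the members by the atom that the group puts on C3: carbon in the methyl member, oxygen in the methoxy member, and a halogen in the bromo, chloro and fluoro members.

Two questions for you, then. How high is each barrier? And which other quantity changes from member to member along with it?

One convention comes ahead of any energy: what follows is electronic energy at ωB97M-V/def2-TZVP on geometries from B3LYP-D3(BJ)/def2-SVP in the gas phase, with each barrier counted from the separated molecules, wherever nothing else is named. The lowest barrier in electronic energy above the separated molecules at ωB97M-V/def2-TZVP//B3LYP-D3(BJ)/def2-SVP in the gas phase in the series is 11.1 kcal/mol, for the methyl member. Now set bromo beside chloro: the barrier in electronic energy above the separated molecules at ωB97M-V/def2-TZVP//B3LYP-D3(BJ)/def2-SVP in the gas phase for the bromo member, 13.1 kcal/mol, and that for the chloro member, 13.2 kcal/mol, are about the same. And set fluoro beside methoxy: the barrier in electronic energy above the separated molecules at ωB97M-V/def2-TZVP//B3LYP-D3(BJ)/def2-SVP in the gas phase for the fluoro member, 13.9 kcal/mol, is higher than that for the methoxy member, 12.3 kcal/mol. Across the five groups the calculation finds a range of 2.8 kcal/mol between the lowest and the highest value of the barrier in electronic energy above the separated molecules at ωB97M-V/def2-TZVP//B3LYP-D3(BJ)/def2-SVP in the gas phase in the series.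

Does the reaction energy move from member to member? Taken in turn, the members run in rising order of the reaction energy in electronic energy between the separate, relaxed molecules of the two sides at ωB97M-V/def2-TZVP//B3LYP-D3(BJ)/def2-SVP in the gas phase: the methyl member, -55.7 kcal/mol, and the bromo member, -55.0 kcal/mol, and the methoxy member, -55.0 kcal/mol, and the chloro member, -54.9 kcal/mol, about the same; the fluoro member, -53.7 kcal/mol.

Now look at the transition state itself. How evenly do the two new bonds build? By bond order is meant the Wiberg bond order in the IAO basis, at B3LYP-D3(BJ)/def2-SVP. In rising order of the synchronicity at the transition state: the methyl member, 0.83; the fluoro member, 0.90, and the bromo member, 0.91, and the methoxy member, 0.91, and the chloro member, 0.92, about the same.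

And where on the path does the saddle point stand? The transition state is early in all five members.

What do the distances look like? The optimised methyl structure has C9-C4 at 2.21 Å and C1-C7 at 2.36 Å at the transition state of the methyl member. There, the two forming bonds have made 30% of their change in bond order on average. The methoxy member, with its oxygen on C3, has C9-C4 at 2.22 Å and C1-C7 at 2.30 Å at the transition state of the methoxy member. There, the two forming bonds have made 32% of their change in bond order on average.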